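I begin with the drawing: `c1(c(cc([N+:8]([O-:2])=O)cc1)[O-])N/C=C1\C(C)=NN(c2ccccc2)C1=S.[CH3:6][Cl:3]>>[N+:8](c1ccc(c(c1)[O-])N/C=C1\C(C)=NN(C1=S)c1ccccc1)([O:2][CH3:6])=O.[Cl-:3]`. O2 is a terminal oxygen on N8, the nitro nitrogen, and it bears a formal negative charge. N8 bears a formal positive charge and sits on the benzene ring. That ring also carries a second anionic oxygen and the amine nitrogen of the side chain. C6 is a methyl carbon, and Cl3 is its one heavy neighbour. Two changes are drawn: O2-C6 forms and C6-Cl3 breaks. In the product O2 carries the methyl group, and Cl3 stands alone as chloride. In kind, the step is a substitution of halide by an anion.

Now I list what is open. How high is the saddle point? Which kind of energy am I quoting? From what am I counting?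

I fix a convention here: counting starts at the separate molecules, with gas-phase electronic energy, unless said otherwise. The energies and geometries stem from a neural network potential, OrbMol v2. I take the plain number now. The calculation gives this step a 34.4 kcal/mol barrier above the separated molecules, in electronic energy. I commit to that as my reference. The barrier rests on a single starting conformer.

Next I keep the saddle point and change the kind of energy. I pin down the low modes for myself: each vibration's entropy lies between that of a harmonic oscillator and that of a free rotor, the softer the vibration the closer to the rotor, while zero-point energy and enthalpy stay harmonic. Free energy (low modes treated after Grimme, 298 K, 1 atm) in place of electronic energy lifts the barrier from the separate molecules by 11.7 kcal/mol. I write that barrier down as a 46.1 kcal/mol barrier above the isolated molecules, in free energy.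

Now the zero. Two partners give me two places to count from. I go back to electronic energy for this. The second count gives a 39.2 kcal/mol barrier above the two partners' complex, in electronic energy. From the complex of both partners the electronic barrier is 4.8 kcal/mol higher than from the isolated molecules. The same count in free energy comes to a 41.4 kcal/mol barrier above the two partners' complex, in free energy. The potential imitates ωB97M-V in def2-TZVPD.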